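The groups on and next to the reacting atoms can be read off the structures as drawn: `COC(=O)C[N+:5](=[CH2:9])[O-:2].CO[C:8]#[CH:7]>>COC(=O)C[N:5]1[CH2:9][CH:7]=[C:8](OC)[O:2]1`. The step drawn here, read from left to right, is a 1,3-dipolar cycloaddition of a nitrone to an alkyne.

The nitrone `COC(=O)C[N+:5](=[CH2:9])[O-:2]` holds three reacting atoms in sequence: C9, N5 and O2. C9 is a methylene end, with two hydrogens and no substituent, joined to N5 by a double bond. N5 bears the formal positive charge, and O2, bonded to N5 alone, bears the formal negative charge. The remaining substituent on N5 is a methylene group that links it to the carbonyl carbon of a methyl ester, and this ester arm lies outside the atoms that react.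

The alkyne `CO[C:8]#[CH:7]` brings two reacting atoms, C7 and C8, joined by a triple bond. C7 is the terminal carbon and carries one hydrogen. C8 carries a methoxy group, attached through the oxygen of that group.

Two bonds form. C9-C7 joins the methylene end of the nitrone to the terminal carbon of the alkyne, and O2-C8 joins the nitrone oxygen to the carbon that carries the methoxy group. In the same step, C9-N5 drops to a single bond and C7-C8 drops to a double bond. No bond is drawn as broken.

The product `COC(=O)C[N:5]1[CH2:9][CH:7]=[C:8](OC)[O:2]1` is neutral as drawn, with no formal charge on N5 or O2. Its new ring has five members, and within that ring C8 bears both the methoxy group and O2.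

B3LYP-D3(BJ)/def2-SVP, gas phase, for energies, geometries and harmonic frequencies alike; in this class two molecules meet at the saddle point, and both barriers count from the separated molecules. The energy that vibrations keep at absolute zero, the zero-point energy, differs between starting point and saddle point: that difference is added. A correction of +1.3 kcal/mol leads from 2.5 kcal/mol in electronic energy to 3.8 kcal/mol with zero-point energy. Over 203 counted reactions of the class: a median of +1.1 kcal/mol, +0.8 kcal/mol to +1.4 kcal/mol for four in five. A margin of 0.3 kcal/mol around the electronic barrier plus 1.1 kcal/mol took in at least four in five of these reactions: keep it for a further reaction. This reaction's own sum, 3.6 kcal/mol, misses the computed 3.8 kcal/mol by 0.2 kcal/mol: inside the margin.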